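How high is the barrier of the step below, how long are the two new bonds to hydrogen at its transition state, and where on the path does that transition state stand? The forecaster could see the structures, the bonds that change, the level, the medium and this question, but it could see no number of the calculation.

The step as drawn is `N#Cc1cccc([CH2:1][OH:4])c1.C/[CH:5]=[N:8]/C>>N#Cc1cccc([CH:1]=[O:4])c1.C[CH2:5][NH:8]C`. The step drawn here, read from left to right, is an uncatalysed transfer of two hydrogens from an alcohol to an imine. Partner A is `N#Cc1cccc([CH2:1][OH:4])c1`, which bears C1, O4, H1 and H4, and partner B is `C/[CH:5]=[N:8]/C`, which bears C5 and N8. Reading the labels, H1 leaves C1 and ends on C5, while H4 leaves O4 and ends on N8. H1-C5 and H4-N8 form, and H1-C1 and O4-H4 break. C1-O4 rises to a double bond, and C5-N8 drops to a single bond. The ring that bears C1 also carries a cyano group, at the meta position.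

The forecaster reasoned that the two old bonds to hydrogen must break to a large extent before the new ones are well formed. It argued that C1 should become cationic as H1 departs and that the ring should help there. It reasoned that the cyano group would work against that help and that this would push the barrier up. The forecaster inferred a number for the barrier from these points. The forecaster reasoned that trading a carbon-oxygen single bond and a carbon-nitrogen double bond for the opposite pair should be close to thermoneutral, so the transition state should stand at the centre of the path. The forecaster expected H4-N8 to be relatively short and H1-C5 to be fairly long at the transition state because it thought N8 a good base and O4-H4 a polarized bond.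

Now to the calculation. The saddle point has a single imaginary frequency of 911i cm-1, and along the path the bonds change in one stage. O4-H4 makes up 36% of the stretching of the four forming and breaking bonds in the imaginary mode, and H1-C5 makes up 31% of the stretching of the four forming and breaking bonds in the imaginary mode. H1-C1 makes up 21% of the stretching of the four forming and breaking bonds in the imaginary mode, and H4-N8 makes up 13% of the stretching of the four forming and breaking bonds in the imaginary mode.

Next come the lengths of the two new bonds. The bond to carbon has an H1-C5 distance of 1.56 Å at the transition state. The forecast of 1.45 Å for H1-C5 is 0.11 Å shorter than the calculated value. The bond to nitrogen has an H4-N8 distance of 1.12 Å. The forecast of 1.25 Å for H4-N8 is 0.13 Å longer than the calculated value. The finished amine has an H1-C5 distance of 1.12 Å at the product end of the path and an H4-N8 distance of 1.02 Å. Partner A starts with an H1-C1 distance of 1.11 Å at the reactant end of the path and an O4-H4 distance of 0.99 Å. The stretched pair then stands at an H1-C1 distance of 1.26 Å at the transition state and an O4-H4 distance of 1.42 Å.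

Lengths alone leave the position of the saddle point open, so the next measure is the bond order. For the progress of each bond, the bond orders are of Wiberg's kind, in the IAO basis and the charges are IAO charges, at B3LYP-D3(BJ)/def2-SVP. Around H1 the optimised structure has H1-C5 with a bond order of 0.29 at the transition state and H1-C1 with a bond order of 0.61. Around H4 it has H4-N8 with a bond order of 0.63 and O4-H4 with a bond order of 0.26. The two bonds between heavy atoms show C1-O4 with a bond order of 1.29 and C5-N8 with a bond order of 1.43. H1-C5 stands at 32% of its change in bond order, and H1-C1 stands at 35% of its change in bond order. H4-N8 stands at 65% of its change in bond order, and O4-H4 stands at 66% of its change in bond order. The step has a synchronicity of 0.78 at the transition state. On average the four forming and breaking bonds stand at 50% of their change in bond order at the transition state. The blind forecast that the transition state would be central holds: the transition state is central.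

The remaining question is the height of the barrier. What follows is electronic energy at PBE0-D3(BJ)/def2-TZVP on geometries from B3LYP-D3(BJ)/def2-SVP in the gas phase wherever nothing else is named, with each barrier counted from the complex of the two partners. The step has a reaction energy in electronic energy between the minima at the two ends of the path at PBE0-D3(BJ)/def2-TZVP//B3LYP-D3(BJ)/def2-SVP in the gas phase that comes to 2.4 kcal/mol. Both partners pay for the distortion on the way to the saddle point, and the electronic distortion energy of partner B at B3LYP-D3(BJ)/def2-SVP in the gas phase, 9.9 kcal/mol, is smaller than that of partner A, 66.6 kcal/mol. Against that cost stands the attraction between them, and the 66.6 kcal/mol of electronic energy to distort partner A, the 9.9 kcal/mol of electronic energy to distort partner B and the electronic interaction energy of -60.8 kcal/mol between them add up to the barrier of 15.7 kcal/mol in electronic energy above the separated molecules at B3LYP-D3(BJ)/def2-SVP in the gas phase. For the climb itself, the calculation arrives at a barrier of 30.7 kcal/mol in electronic energy above the complex of the two partners at PBE0-D3(BJ)/def2-TZVP//B3LYP-D3(BJ)/def2-SVP in the gas phase. The blind forecast of 40.0 kcal/mol for the barrier in electronic energy above the complex of the two partners at PBE0-D3(BJ)/def2-TZVP//B3LYP-D3(BJ)/def2-SVP in the gas phase lies 9.3 kcal/mol over the calculated value. With the geometries unchanged, a better level, ωB97M-V/def2-TZVP, gives this step a barrier of 37.8 kcal/mol above the complex of the two partners.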